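I start with what is drawn. The diene is `CO/[CH:9]=[CH:5]/[CH:1]=[CH2:4]`. A methoxy group sits on C9, at one end of the four-carbon chain. The other end, C4, is a plain methylene carbon. C5 and C1 lie between them and carry only hydrogen.

The partner is `O=C1OC[CH:2]=[CH:3]1`, a five-membered lactone ring. Its double bond is C3-C2. C3 is joined to the carbonyl carbon. C2 is joined to the ring methylene that leads on to the ring oxygen.

Now the product, `CO[C@H:9]1[CH:5]=[CH:1][CH2:4][C@@H:3]2C(=O)OC[C@H:2]12`. I trace the labels. C4-C3 forms. C9-C2 forms. So the methoxy-bearing carbon ends up next to the ring-fusion carbon C2, on the methylene side of the lactone. C4-C1 drops to a single bond. C5-C9 drops to a single bond. C3-C2 drops to a single bond. C1-C5 rises to a double bond. A new carbocycle is fused onto the lactone.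

At the saddle point the reacting atoms form a ring of six atoms, and its shape is exo. The saddle point and the minima on both sides were optimised at B3LYP-D3(BJ)/def2-SVP. Every other level is a single point on those geometries.

What do I want to know? How high is the barrier at the level of the geometries? What does each of the other levels give for it? What does each give for the reaction energy? By how much does each differ from the geometry's own level?

I fix the convention before any energy: energies are given in electronic energy at B3LYP-D3(BJ)/def2-SVP in the gas phase, unless something else is named, and a barrier is counted from the separated molecules.

Barriers come next. In the calculation, the barrier in electronic energy above the separated molecules in the gas phase, always with the saddle point and the minima on both sides as optimised at B3LYP-D3(BJ)/def2-SVP, comes to 15.1 kcal/mol at B3LYP-D3(BJ)/def2-SVP, 25.4 kcal/mol at B3LYP/def2-SVP and 23.1 kcal/mol at ωB97X-D/def2-TZVP.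

Next, the reaction energies. The level of the geometries yields a reaction energy of -38.0 kcal/mol in electronic energy between the separate, relaxed molecules of the two sides at B3LYP-D3(BJ)/def2-SVP in the gas phase. The second level on my list brings a reaction energy of -29.3 kcal/mol in electronic energy between the separate, relaxed molecules of the two sides at B3LYP/def2-SVP//B3LYP-D3(BJ)/def2-SVP in the gas phase. The remaining level returns a reaction energy of -37.8 kcal/mol in electronic energy between the separate, relaxed molecules of the two sides at ωB97X-D/def2-TZVP//B3LYP-D3(BJ)/def2-SVP in the gas phase.

Now the shifts, in the same order of levels. Going from B3LYP-D3(BJ)/def2-SVP to B3LYP/def2-SVP//B3LYP-D3(BJ)/def2-SVP, in electronic energy in the gas phase, raises the barrier, counted from the separated molecules, by 10.3 kcal/mol. Going from B3LYP-D3(BJ)/def2-SVP to ωB97X-D/def2-TZVP//B3LYP-D3(BJ)/def2-SVP, in electronic energy in the gas phase, raises the barrier, counted from the separated molecules, by 8.1 kcal/mol.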